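How high is the barrier of this step, and what does "the barrier" mean when one saddle point can carry several numbers?

Start with the drawing: `FC(F)(F)[C:7](=[CH2:1])/[CH:3]=[CH:6]/CCC/[CH:2]=[CH:8]/F>>FC(F)(F)[C:7]1=[CH:3][C@H:6]2CCC[C@H:2]2[C@H:8](F)[CH2:1]1`. A trifluoromethyl group sits on C7, between the methylene end C1 and C3. A fluorine sits on C8. A tether of three methylene carbons links C6 to C2. Bonds C1-C8 and C6-C2 form. C7-C3 rises to a double bond. C1-C7, C3-C6 and C8-C2 each drops to a single bond. The product holds a six-membered ring fused to a five-membered ring. The ring fusion at the saddle point is cis.

As drawn, from left to right, this step is an intramolecular Diels-Alder reaction.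

The forecaster reasoned that the trifluoromethyl group would draw electron density from the diene. It thought the fluorine on C8 would be a weak perturbation and would add a little resistance. The forecaster thought that no strong donor-acceptor pairing would lower the barrier. The forecaster judged that the tether would hold the partners near each other but force a somewhat askew approach. The forecaster reasoned that trading two pi bonds for two sigma bonds would release energy, and that the new five-membered ring and the cis fusion would take some of it back.

Now fix the convention: unless something else is named, an energy here is an electronic energy at ωB97M-V/def2-TZVP on geometries from B3LYP-D3(BJ)/def2-SVP in the gas phase and a barrier is counted from the reactant at its lowest located minimum. On that footing the step has a barrier that comes to 27.8 kcal/mol in electronic energy above the reactant at its lowest located minimum at ωB97M-V/def2-TZVP//B3LYP-D3(BJ)/def2-SVP in the gas phase. The blind forecast of 27.0 kcal/mol for the barrier in electronic energy above the reactant at its lowest located minimum at ωB97M-V/def2-TZVP//B3LYP-D3(BJ)/def2-SVP in the gas phase was 0.8 kcal/mol too low, which counts as a hit.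

The zero can move. Counted from where the path itself begins, the step has a barrier that comes to 26.2 kcal/mol in electronic energy above the minimum at the reactant end of the path at ωB97M-V/def2-TZVP//B3LYP-D3(BJ)/def2-SVP in the gas phase.

Next, keep the structures and vary the level: one set of structures, the saddle point and the minima on both sides as optimised at B3LYP-D3(BJ)/def2-SVP, gives a barrier in electronic energy above the reactant at its lowest located minimum in the gas phase of 22.3 kcal/mol at B3LYP-D3(BJ)/def2-SVP, 26.1 kcal/mol at M06-2X/6-311+G(d,p), 26.1 kcal/mol at ωB97X-D/def2-SVP and 27.8 kcal/mol at ωB97M-V/def2-TZVP. Set against the level of the geometries, in electronic energy in the gas phase, the change from B3LYP-D3(BJ)/def2-SVP to M06-2X/6-311+G(d,p)//B3LYP-D3(BJ)/def2-SVP raises the barrier, counted from the reactant at its lowest located minimum, by 3.8 kcal/mol. The other comparison runs alike: in electronic energy in the gas phase, the change from B3LYP-D3(BJ)/def2-SVP to ωB97X-D/def2-SVP//B3LYP-D3(BJ)/def2-SVP raises the barrier, counted from the reactant at its lowest located minimum, by 3.8 kcal/mol.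

Solvent comes last, with acetonitrile: at B3LYP-D3(BJ)/def2-SVP, in electronic energy, a conductor-like polarizable continuum model of acetonitrile in place of the gas phase moves the barrier, counted from the reactant at its lowest located minimum, by 0.0 kcal/mol: the two values count as about the same; at B3LYP-D3(BJ)/def2-SVP, in electronic energy, the SMD (solvation model based on density) continuum model of acetonitrile in place of the gas phase moves the barrier, counted from the reactant at its lowest located minimum, by 0.8 kcal/mol: the two values count as about the same. Toluene is next: at B3LYP-D3(BJ)/def2-SVP, in electronic energy, a conductor-like polarizable continuum model of toluene in place of the gas phase moves the barrier, counted from the reactant at its lowest located minimum, by 0.0 kcal/mol: the two values count as about the same; at B3LYP-D3(BJ)/def2-SVP, in electronic energy, the SMD (solvation model based on density) continuum model of toluene in place of the gas phase moves the barrier, counted from the reactant at its lowest located minimum, by 0.4 kcal/mol: the two values count as about the same.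

That leaves where the step leads. The step has a -43.8 kcal/mol reaction energy in electronic energy between the reactant and the product, each at its lowest located minimum at ωB97M-V/def2-TZVP//B3LYP-D3(BJ)/def2-SVP in the gas phase. The blind forecast of -34.0 kcal/mol for the reaction energy in electronic energy between the reactant and the product, each at its lowest located minimum at ωB97M-V/def2-TZVP//B3LYP-D3(BJ)/def2-SVP in the gas phase was 9.8 kcal/mol too high. The path shows a -45.4 kcal/mol reaction energy in electronic energy between the minima at the two ends of the path at ωB97M-V/def2-TZVP//B3LYP-D3(BJ)/def2-SVP in the gas phase. Its ends also carry a -41.5 kcal/mol reaction energy in electronic energy between the minima at the two ends of the path at B3LYP-D3(BJ)/def2-SVP in the gas phase.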